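For the step `CCOC(=O)[C:7]#[N+:8][O-:1].c1coc([C:6]#[N:4])n1>>CCOC(=O)[c:7]1[n:8][o:1][c:6](-c2ncco2)[n:4]1`, what does "the barrier" of its one saddle point come to, and which correct numbers can be quoted for it?

Two bonds have to be made, C7-N4 and O1-C6, and no bond is drawn as broken. C7 carries the ester group and is triply bonded to N8, which bears the positive formal charge and carries O1 with the negative one. In the other partner, C6 is triply bonded to N4 and carries the five-membered ring with its oxygen and nitrogen. The new bonds join C7 to N4 and O1 to C6, so C7, N8, O1, C6 and N4 close a new five-membered ring. C7-N8 and N4-C6 are triple bonds on the left of the arrow and ring bonds on the right. As drawn, from left to right, this step is a 1,3-dipolar cycloaddition of a nitrile oxide to a cyano group.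

Four questions are open. How high does the saddle point lie above the separated molecules? How far does that height move when the geometries stay and only the method for the energy changes? How far does it move when the medium changes? And where does the step lead?

What follows is electronic energy at ωB97M-V/def2-TZVP on geometries from B3LYP-D3(BJ)/def2-SVP in the gas phase, with each barrier counted from the separated molecules, wherever nothing else is named. The step then has a barrier of 14.7 kcal/mol at ωB97M-V/def2-TZVP//B3LYP-D3(BJ)/def2-SVP in the gas phase, in electronic energy, above the separated molecules. That number is one correct value for this saddle point, and the geometry beneath it stays in place for what comes next.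

Now the method for the energy changes. With the saddle point and the minima on both sides kept as optimised at B3LYP-D3(BJ)/def2-SVP, the barrier in electronic energy above the separated molecules in the gas phase comes to 11.0 kcal/mol at B3LYP-D3(BJ)/def2-SVP, 14.4 kcal/mol at M06-2X/6-31G(d), 17.6 kcal/mol at M06-2X/def2-TZVP, 16.0 kcal/mol at ωB97X-D/6-311+G(d,p) and 14.7 kcal/mol at ωB97M-V/def2-TZVP. Each of these values can also be read as a shift against the method that made the geometry. Taken one at a time, from B3LYP-D3(BJ)/def2-SVP to M06-2X/6-31G(d)//B3LYP-D3(BJ)/def2-SVP the barrier, counted from the separated molecules, rises by 3.4 kcal/mol; both barriers are in electronic energy in the gas phase. Next, from B3LYP-D3(BJ)/def2-SVP to M06-2X/def2-TZVP//B3LYP-D3(BJ)/def2-SVP the barrier, counted from the separated molecules, rises by 6.6 kcal/mol; both barriers are in electronic energy in the gas phase. Likewise, from B3LYP-D3(BJ)/def2-SVP to ωB97X-D/6-311+G(d,p)//B3LYP-D3(BJ)/def2-SVP the barrier, counted from the separated molecules, rises by 5.0 kcal/mol; both barriers are in electronic energy in the gas phase.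

Now the medium changes and the method stays. At B3LYP-D3(BJ)/def2-SVP, in electronic energy, a conductor-like polarizable continuum model of acetonitrile in place of the gas phase raises the barrier, counted from the separated molecules, by 1.9 kcal/mol. A second continuum treatment of that solvent comes next. At B3LYP-D3(BJ)/def2-SVP, in electronic energy, the SMD (solvation model based on density) continuum model of acetonitrile in place of the gas phase raises the barrier, counted from the separated molecules, by 1.4 kcal/mol. A different solvent comes last. At B3LYP-D3(BJ)/def2-SVP, in electronic energy, the SMD (solvation model based on density) continuum model of toluene in place of the gas phase moves the barrier, counted from the separated molecules, by 1.0 kcal/mol: the two values count as about the same.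

There remains the end of the path, the new ring. The step has a reaction energy of -47.3 kcal/mol at B3LYP-D3(BJ)/def2-SVP in the gas phase, in electronic energy, between the minima at the two ends of the path. The path has a reaction energy of -54.7 kcal/mol at ωB97M-V/def2-TZVP//B3LYP-D3(BJ)/def2-SVP in the gas phase, in electronic energy, between the minima at the two ends of the path.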